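The propanoyl member: `CCC(=O)[C:8]1=[N:9][C@@H:7](C)[CH2:6]1>>CCC(=O)[C:8](/[N:9]=[CH:7]/C)=[CH2:6]`. The pentafluorophenyl member: `C[C@@H:7]1[CH2:6][C:8](c2c(F)c(F)c(F)c(F)c2F)=[N:9]1>>C/[CH:7]=[N:9]/[C:8](c1c(F)c(F)c(F)c(F)c1F)=[CH2:6]`. One class holds both reactions shown: taken from left to right as drawn, either one is a four-electron ring opening of a 1-azetine.

Same in both members: the left-hand side is a four-membered ring holding one carbon-nitrogen double bond, with a methyl group on its one stereocentre. The ring runs C6, C7, N9, C8 and back to C6; the methyl group stands on C7, C6 is the ring methylene, and the double bond is C8-N9. The right-hand side of each reaction is an open chain: C6 is a terminal methylene on C8, N9 links C8 to C7, and C7 carries its methyl group and one hydrogen. C7 is no stereocentre on that side.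

The changes are the same for both members. C6-C7 breaks, and the ring is gone with it. C6-C8 rises to a double bond. N9-C7 rises to a double bond. C8-N9 drops to a single bond.

The one group that is changed stands on C8, an atom whose bonds change, and it sits there on both sides of the reaction. In the propanoyl member, C8 is bonded to the carbonyl carbon of a propanoyl group, whose oxygen and ethyl group lie one bond further away from C8. In the pentafluorophenyl member, C8 is bonded to a carbon of a six-membered aryl ring, and all five remaining ring carbons of that group bear fluorine.

In the solvent model no structure is relaxed again: reactants and products stand as optimised in the gas phase; a reaction energy is, for both members, the difference between the reactant and the product, each at its lowest located minimum, left-hand side subtracted from right-hand side; the four reaction energies are electronic energies, computed at B3LYP-D3(BJ)/def2-SVP; reaction energies are ranked with their signs, the more negative being the lower, and not ranked at 1.0 kcal/mol or less apart. In the gas phase the propanoyl member shows a reaction energy of -8.5 kcal/mol, the pentafluorophenyl member one of -5.0 kcal/mol; the propanoyl member's reaction energy is the lower of the two, by 3.5 kcal/mol. For the reaction energy in a conductor-like polarizable continuum model of toluene the calculation returns -8.5 kcal/mol for the propanoyl member and -4.6 kcal/mol for the pentafluorophenyl member; the propanoyl member's reaction energy is the lower of the two, by 3.9 kcal/mol. The difference, the pentafluorophenyl member's reaction energy less the propanoyl member's, is what a formal exchange would cost or give: the pentafluorophenyl member's reaction forwards together with the propanoyl member's backwards. From the gas phase to the conductor-like model of toluene, 0.0 kcal/mol is the shift of the propanoyl member's reaction energy and +0.4 kcal/mol that of the pentafluorophenyl member's: the difference goes from +3.5 kcal/mol to +3.9 kcal/mol, a change of 0.4 kcal/mol. For this class the count runs over 313 pairs, which draw on 264 reactions: a pair's difference changes by a median of 0.2 kcal/mol, against 0.5 kcal/mol for a reaction energy alone, both as sizes; in eight pairs out of ten the change is 0.5 kcal/mol or less; a lower member is named in the gas phase in 232 pairs; in the conductor-like model of toluene that member stays lower in 225, gives way in none, and the call is too close in 7; this pair was itself counted. For a pair of the class that was not counted, estimate the difference in the conductor-like model of toluene by the one in the gas phase; eight times out of ten the two lie within 0.5 kcal/mol; of the 232 ranked pairs the ranking survives in 225; one reaction energy alone shifts by 0.5 kcal/mol in the median, at least double the 0.2 kcal/mol of a difference; agreement between the two settings is counted; the accuracy of the continuum model is a separate matter. In this pair the difference changes by 0.4 kcal/mol, within the rule's 0.5 kcal/mol; the propanoyl member stays the lower member, in the gas phase and in the conductor-like model of toluene.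

How often such an estimate holds was counted on some computed cases of the class; for further cases it may hold less often.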